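A: Start with the bonds. In `[H]/N=[C:1](\N)[NH:2]/[N:5]=[C:4](/C)[NH2:3]` the bond C1-H3 forms, N3-H3 breaks and N2-C1 breaks. H3 leaves the amino nitrogen N3 and ends on the amidine carbon C1, and C1 is released from N2.
B: And what is left behind?
A: Two fragments: `[H]/[N:3]=[C:4](C)/[N:5]=[N:2]\[H]`, which keeps N2, N5, C4 and N3, and `[H]/N=[CH:1]\N`, which carries C1 and H3. In the drawing C4-N3 rises to a double bond, C4-N5 drops to a single bond, and N2-N5 rises to a double bond.
B: Then the changes run round a loop. How many atoms does it hold?
A: At the saddle point the reacting atoms form a ring of six: C1, N2, N5, C4, N3 and H3.
B: Fine. How high is the saddle point, and how does the answer depend on the level chosen? Give me your convention beforehand.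
A: Here it is: barriers are counted from the minimum at the reactant end of the path; unless something else is named they are given in electronic energy, in the gas phase, at B3LYP-D3(BJ)/def2-SVP. The saddle point and the minima on both sides were optimised there, and the other levels are single points on those structures.
B: The geometry's own level, then.
A: The climb comes out as a barrier in electronic energy above the minimum at the reactant end of the path at B3LYP-D3(BJ)/def2-SVP in the gas phase that comes to 76.9 kcal/mol. The two ends of the path are separated by a reaction energy of 35.6 kcal/mol in electronic energy between the minima at the two ends of the path at B3LYP-D3(BJ)/def2-SVP in the gas phase.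
B: What remains once the dispersion term is switched off?
A: The calculation finds a barrier in electronic energy above the minimum at the reactant end of the path at B3LYP/def2-SVP//B3LYP-D3(BJ)/def2-SVP in the gas phase that comes to 77.6 kcal/mol. As for the term itself, at B3LYP-D3(BJ)/def2-SVP, in electronic energy, the D3(BJ) dispersion term moves the barrier, counted from the minimum at the reactant end of the path, by 0.7 kcal/mol, which counts as about the same.
B: Reaction energy there?
A: We get a reaction energy of 35.7 kcal/mol in electronic energy between the minima at the two ends of the path at B3LYP/def2-SVP//B3LYP-D3(BJ)/def2-SVP in the gas phase.
B: Now the next name on your list, with its own basis set.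
A: This level returns a barrier in electronic energy above the minimum at the reactant end of the path at M06-2X/def2-TZVP//B3LYP-D3(BJ)/def2-SVP in the gas phase that comes to 82.5 kcal/mol. Set against the geometry's own level, going from B3LYP-D3(BJ)/def2-SVP to M06-2X/def2-TZVP//B3LYP-D3(BJ)/def2-SVP, in electronic energy in the gas phase, raises the barrier, counted from the minimum at the reactant end of the path, by 5.6 kcal/mol.
B: And between the two minima?
A: The computed value is a reaction energy of 35.9 kcal/mol in electronic energy between the minima at the two ends of the path at M06-2X/def2-TZVP//B3LYP-D3(BJ)/def2-SVP in the gas phase.
B: One level remains. What does it say?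
A: Its single points yield a barrier in electronic energy above the minimum at the reactant end of the path at ωB97M-V/def2-TZVP//B3LYP-D3(BJ)/def2-SVP in the gas phase that comes to 81.6 kcal/mol, alongside a reaction energy of 34.3 kcal/mol in electronic energy between the minima at the two ends of the path at ωB97M-V/def2-TZVP//B3LYP-D3(BJ)/def2-SVP in the gas phase.
B: And the shift?
A: For this last level, going from B3LYP-D3(BJ)/def2-SVP to ωB97M-V/def2-TZVP//B3LYP-D3(BJ)/def2-SVP, in electronic energy in the gas phase, raises the barrier, counted from the minimum at the reactant end of the path, by 4.7 kcal/mol.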